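`C[C:5](=O)[CH2:8]C[C:3](C)=[C:9](C)C`

Study note, read straight from the drawing. C5 is the carbonyl carbon of a methyl ketone: it bears the oxygen and a methyl group. C8 is the methylene next to it. One unlabelled methylene links C8 to C3. C3 and C9 are the two ends of a carbon-carbon double bond with four carbon substituents: C3 carries one methyl group and the chain, and C9 carries two methyl groups. The step as drawn: `C[C:5](=O)[CH2:8]C[C:3](C)=[C:9](C)C>>C[C:5](=O)[C:9](C)(C)[C:3]1(C)C[CH2:8]1`. Steps of two public data sets, computed anew, with the same pattern of forming, breaking and order-changing bonds between the same elements make up its class.

The reactant is one open chain, with the ketone at one end and the alkene at the other. Two bonds form, one breaks, and one double bond drops to a single bond, all among C3, C5, C8 and C9. C8-C5 breaks, which parts the methylene C8 from the carbonyl carbon. C8-C3 forms, joining that methylene to the alkene carbon that bears the chain. C5-C9 forms, joining the carbonyl carbon to the alkene carbon with two methyl groups. C3-C9 drops to a single bond. At the saddle point the reacting atoms form a ring of four atoms.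

The product is new in two places. C3, C8 and the unlabelled methylene make up a three-membered carbon ring, with C3 bearing its methyl group. C9 is now a quaternary carbon that holds its two methyl groups, the ketone carbon C5 and the ring carbon C3.

On geometries from B3LYP-D3(BJ)/def2-SVP throughout: electronic energies in the gas phase, with barriers from the minimum at the reactant end of the path. This step's barrier is 70.0 kcal/mol at M06-2X/def2-TZVP and 69.6 kcal/mol at ωB97M-V/def2-TZVP: it moves by -0.4 kcal/mol. For that change the class's median is +0.8 kcal/mol over 256 steps computed alike; eight of ten lie between -0.4 kcal/mol and +2.1 kcal/mol; this step lies at the lower edge of that span. For a next step of this class computed alike: add the class's median to the barrier at M06-2X/def2-TZVP and allow for 1.3 kcal/mol: in eight of ten or more of these steps the sum lay that near the barrier at ωB97M-V/def2-TZVP. For this step too the sum came within the allowance: 70.8 kcal/mol, 1.2 kcal/mol from its barrier at ωB97M-V/def2-TZVP; with nothing added the two barriers lie 0.4 kcal/mol apart; this step is one of the 256 steps counted.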